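`Clc1ccc([CH:2]=[N+:1]=[N-:4])cc1.C[C:3]#[C:9]CO`

C2 carries one hydrogen and a para-chlorophenyl ring, and it is bonded to N1, with N4 at the end of the chain. On the alkyne, C3 carries a methyl group and C9 a hydroxymethyl group.

The step as drawn is `Clc1ccc([CH:2]=[N+:1]=[N-:4])cc1.C[C:3]#[C:9]CO>>C[C:3]1=[C:9](CO)[N:4]=[N:1][C@@H:2]1c1ccc(Cl)cc1`.

The step drawn here, read from left to right, is a 1,3-dipolar cycloaddition of a diazo compound to an alkyne.

Which bonds change? Reading the two sides, C2-C3 forms and N4-C9 forms, so C2, C3, C9, N4 and N1 close into a five-membered ring in the product. C2-N1 drops to a single bond. C3-C9 is triple on the left and double on the right.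

Where was the saddle point located? It and the minima on both sides were optimised at B3LYP-D3(BJ)/def2-SVP in gas phase, and at the saddle point the reacting atoms form a ring of five atoms. Every other level below is a single point on those geometries.

How high is the barrier at the geometry's own level, and what is the energy of the whole step? What follows is electronic energy at B3LYP-D3(BJ)/def2-SVP in the gas phase, with each barrier counted from the separated molecules, wherever nothing else is named. The calculation finds a 12.6 kcal/mol barrier at B3LYP-D3(BJ)/def2-SVP in the gas phase, in electronic energy, above the separated molecules. For the whole step there is a -50.5 kcal/mol reaction energy at B3LYP-D3(BJ)/def2-SVP in the gas phase, in electronic energy, between the separate, relaxed molecules of the two sides.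

What stands beside these numbers when the dispersion term is dropped and the basis set is kept? That single point yields a 21.2 kcal/mol barrier at B3LYP/def2-SVP//B3LYP-D3(BJ)/def2-SVP in the gas phase, in electronic energy, above the separated molecules. The step then shows a -42.1 kcal/mol reaction energy at B3LYP/def2-SVP//B3LYP-D3(BJ)/def2-SVP in the gas phase, in electronic energy, between the separate, relaxed molecules of the two sides. Set against the geometry's own level, in electronic energy in the gas phase, the change from B3LYP-D3(BJ)/def2-SVP to B3LYP/def2-SVP//B3LYP-D3(BJ)/def2-SVP raises the barrier, counted from the separated molecules, by 8.6 kcal/mol.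

What happens when the dispersion term stays and only the basis set is exchanged? This single point has a 15.6 kcal/mol barrier at B3LYP-D3(BJ)/def2-TZVP//B3LYP-D3(BJ)/def2-SVP in the gas phase, in electronic energy, above the separated molecules. For the step it has a -45.4 kcal/mol reaction energy at B3LYP-D3(BJ)/def2-TZVP//B3LYP-D3(BJ)/def2-SVP in the gas phase, in electronic energy, between the separate, relaxed molecules of the two sides. On the barrier, in electronic energy in the gas phase, the change from B3LYP-D3(BJ)/def2-SVP to B3LYP-D3(BJ)/def2-TZVP//B3LYP-D3(BJ)/def2-SVP raises the barrier, counted from the separated molecules, by 3.0 kcal/mol.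

Which numbers come from another functional on the original basis set? Here the saddle point carries a 12.3 kcal/mol barrier at PBE0-D3(BJ)/def2-SVP//B3LYP-D3(BJ)/def2-SVP in the gas phase, in electronic energy, above the separated molecules. The two sides are separated by a -59.0 kcal/mol reaction energy at PBE0-D3(BJ)/def2-SVP//B3LYP-D3(BJ)/def2-SVP in the gas phase, in electronic energy, between the separate, relaxed molecules of the two sides. Against the starting level, in electronic energy in the gas phase, the change from B3LYP-D3(BJ)/def2-SVP to PBE0-D3(BJ)/def2-SVP//B3LYP-D3(BJ)/def2-SVP moves the barrier, counted from the separated molecules, by 0.3 kcal/mol: the two values count as about the same.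

One level remains, and it differs from the geometry's own in both functional and basis set. What does it give? Its single point has a 16.8 kcal/mol barrier at ωB97M-V/def2-TZVP//B3LYP-D3(BJ)/def2-SVP in the gas phase, in electronic energy, above the separated molecules. For the step it has a -54.5 kcal/mol reaction energy at ωB97M-V/def2-TZVP//B3LYP-D3(BJ)/def2-SVP in the gas phase, in electronic energy, between the separate, relaxed molecules of the two sides. As for the barrier, in electronic energy in the gas phase, the change from B3LYP-D3(BJ)/def2-SVP to ωB97M-V/def2-TZVP//B3LYP-D3(BJ)/def2-SVP raises the barrier, counted from the separated molecules, by 4.2 kcal/mol.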